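`COC(=O)Oc1cccc([C:4]#[N+:8][S-:1])c1.[CH:9]#[CH:7]`

A benzene ring sits on C4, one hydrogen sits on each of C7 and C9, and S1 has N8 as its only neighbour in `COC(=O)Oc1cccc([C:4]#[N+:8][S-:1])c1.[CH:9]#[CH:7]>>COC(=O)Oc1cccc(-[c:4]2[n:8][s:1][cH:7][cH:9]2)c1`. As drawn, from left to right, this step is a 1,3-dipolar cycloaddition of a nitrile sulfide to an alkyne.

What does the left side hold? One molecule is the nitrile sulfide. Its chain runs from C4 through N8 to S1, with a triple bond between C4 and N8, a positive formal charge on N8 and a negative formal charge on S1. Its benzene ring also bears a methyl carbonate group, meta to C4: a ring oxygen leads to a carbonyl carbon, and that carbon bears a methoxy group. The other molecule is acetylene, two carbons, C9 and C7, joined by a triple bond.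

What stands on the right? There is a single molecule, an isothiazole with no formal charges. Its five-membered ring runs C4, N8, S1, C7, C9 and back to C4, and the substituted benzene ring hangs from C4.

Which bonds are new? Two bonds form, and each joins an atom of the nitrile sulfide to an atom of acetylene. C4-C9 forms at one end of the chain, and S1-C7 forms at the other.

Which bonds are gone? No pair of labelled atoms bonded on the left comes apart on the right. C4-N8 is a triple bond on the left and a ring bond on the right. C9-C7 is likewise a triple bond on the left and a ring bond on the right.

A reaction energy is the difference between the separate, relaxed molecules of the two sides; both levels are run on one set of geometries, from B3LYP-D3(BJ)/def2-SVP; the energies are electronic, in the gas phase. This step's reaction energy is -83.3 kcal/mol at B3LYP-D3(BJ)/def2-SVP and -80.2 kcal/mol at B3LYP-D3(BJ)/def2-TZVP: the reaction energy shifts by +3.1 kcal/mol. In this class, with 396 steps counted, the median shift is +3.0 kcal/mol, with eight of ten between +1.8 kcal/mol and +4.3 kcal/mol; this step is among those counted and lies inside that span. For a further step of this class, the class's rule gives its reaction energy at B3LYP-D3(BJ)/def2-TZVP as the one at B3LYP-D3(BJ)/def2-SVP plus 3.0 kcal/mol, allowing 1.3 kcal/mol, as far as that span reaches from the median; the margin tells how well the one level can stand in for the other in this class, not how accurate either is. This step by the rule: -83.3 kcal/mol plus 3.0 kcal/mol comes to -80.3 kcal/mol; at B3LYP-D3(BJ)/def2-TZVP the calculation gives -80.2 kcal/mol; the difference, 0.1 kcal/mol, is inside the margin.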